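All four paths start from the same two molecules, the dipole `[CH2:8]=[N+:6]([O-:3])CC` and the alkene `[CH2:4]=[C:5](C)C(F)(F)F`. In the dipole, N6 carries the ethyl group and a formal plus charge, O3 carries a formal minus charge, and C8 is a methylene end double-bonded to N6. In the alkene, C5 carries a methyl and a trifluoromethyl group, and C4 is a bare methylene end. Whatever the route, the two ends of the dipole, C8 and O3, each pick up one alkene carbon: two bonds form and a ring of five atoms closes. The double bond C8-N6 drops to a single bond, and C5-C4 drops to a single bond as well.

The fork lies in which end goes to which carbon. One way joins C8 to C5 and O3 to C4: `CC[N+:6](=[CH2:8])[O-:3].C[C:5](C(F)(F)F)=[CH2:4]>>CC[N:6]1[CH2:8][C@:5](C)(C(F)(F)F)[CH2:4][O:3]1`. The other way joins C8 to C4 and O3 to C5: `CC[N+:6](=[CH2:8])[O-:3].C[C:5](C(F)(F)F)=[CH2:4]>>CC[N:6]1[CH2:8][CH2:4][C@@:5](C)(C(F)(F)F)[O:3]1`. The names of the paths tell these apart: substituted carbon at carbon means that C5 ends up on C8, and substituted carbon at oxygen means that C5 ends up on O3. Each of these two bond patterns comes in an endo and an exo form. Endo and exo go by the alkene's methyl group here, and not by its trifluoromethyl group. Four transition states result, each with the reacting atoms in a ring of five atoms.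

Anyone planning this reaction has three things to ask. How far have the new bonds come at each transition state? What barrier does each path have? And what sets the transition states apart?

Begin with the bonds. By bond order is meant the Wiberg bond order in the IAO basis, at B3LYP-D3(BJ)/def2-SVP. The calculation has 2.19 Å for C8-C5 and 2.04 Å for O3-C4 at the transition state of the endo substituted carbon at carbon path, and on average the two forming bonds stand at 40% of their change in bond order. Its exo partner shows 2.20 Å for C8-C5 and 2.03 Å for O3-C4 at the transition state of the exo substituted carbon at carbon path, and on average the two forming bonds stand at 40% of their change in bond order. Turning to the pattern with O3 on C5, the optimised structure has 2.16 Å for C8-C4 and 2.17 Å for O3-C5 at the transition state of the exo substituted carbon at oxygen path, and on average the two forming bonds stand at 35% of their change in bond order. The endo form of that pattern shows 2.15 Å for C8-C4 and 2.16 Å for O3-C5 at the transition state of the endo substituted carbon at oxygen path, and on average the two forming bonds stand at 36% of their change in bond order.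

Now the energies. What follows is electronic energy at ωB97M-V/def2-TZVP on geometries from B3LYP-D3(BJ)/def2-SVP in the gas phase, with each barrier counted from the separated molecules, wherever nothing else is named. The endo form with C8 on C5 comes to a barrier on the endo substituted carbon at carbon path of 11.9 kcal/mol in electronic energy above the separated molecules at ωB97M-V/def2-TZVP//B3LYP-D3(BJ)/def2-SVP in the gas phase. Its exo partner has a barrier on the exo substituted carbon at carbon path of 10.6 kcal/mol in electronic energy above the separated molecules at ωB97M-V/def2-TZVP//B3LYP-D3(BJ)/def2-SVP in the gas phase. With O3 on C5, the exo form has a barrier on the exo substituted carbon at oxygen path of 10.5 kcal/mol in electronic energy above the separated molecules at ωB97M-V/def2-TZVP//B3LYP-D3(BJ)/def2-SVP in the gas phase. Its endo partner has a barrier on the endo substituted carbon at oxygen path of 11.6 kcal/mol in electronic energy above the separated molecules at ωB97M-V/def2-TZVP//B3LYP-D3(BJ)/def2-SVP in the gas phase.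

Set these side by side, one pair at a time. Within the pattern that puts C8 on C5, the barrier in electronic energy above the separated molecules at ωB97M-V/def2-TZVP//B3LYP-D3(BJ)/def2-SVP in the gas phase on the exo substituted carbon at carbon path, 10.6 kcal/mol, is lower than that on the endo substituted carbon at carbon path, 11.9 kcal/mol. Within the pattern that puts O3 on C5, the barrier in electronic energy above the separated molecules at ωB97M-V/def2-TZVP//B3LYP-D3(BJ)/def2-SVP in the gas phase on the endo substituted carbon at oxygen path, 11.6 kcal/mol, is higher than that on the exo substituted carbon at oxygen path, 10.5 kcal/mol. Across the two endo forms, the barrier in electronic energy above the separated molecules at ωB97M-V/def2-TZVP//B3LYP-D3(BJ)/def2-SVP in the gas phase on the endo substituted carbon at oxygen path, 11.6 kcal/mol, and that on the endo substituted carbon at carbon path, 11.9 kcal/mol, are about the same. Across the two exo forms, the barrier in electronic energy above the separated molecules at ωB97M-V/def2-TZVP//B3LYP-D3(BJ)/def2-SVP in the gas phase of the exo substituted carbon at carbon path and that of the exo substituted carbon at oxygen path lie 0.1 kcal/mol apart, which counts as about the same. In the calculation, the exo substituted carbon at oxygen path and the exo substituted carbon at carbon path lie too close to name a winner. The series spans a range of 1.4 kcal/mol between the lowest and the highest value of the barrier in electronic energy above the separated molecules at ωB97M-V/def2-TZVP//B3LYP-D3(BJ)/def2-SVP in the gas phase in the series.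

What about the transition states themselves? Do the two new bonds keep pace with each other? In rising order of the synchronicity at the transition state: the exo substituted carbon at oxygen path, 0.86, and the endo substituted carbon at oxygen path, 0.88, about the same; the exo substituted carbon at carbon path, 0.97, and the endo substituted carbon at carbon path, 0.99, about the same. For the pattern with C8 on C5, O3-C4 and C8-C5 are about equally far along at the transition state of the endo substituted carbon at carbon path, and O3-C4 and C8-C5 are about equally far along at the transition state of the exo substituted carbon at carbon path. Where do these structures stand on the way from the two molecules to the ring? The transition state is early in all four paths.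

The ring products differ in how O3 is bonded: it sits on the methylene carbon C4 in one pattern and on C5, with its two groups, in the other. In rising order of the reaction energy in electronic energy between the separate, relaxed molecules of the two sides at ωB97M-V/def2-TZVP//B3LYP-D3(BJ)/def2-SVP in the gas phase: the endo substituted carbon at oxygen path, -36.9 kcal/mol, and the exo substituted carbon at oxygen path, -36.9 kcal/mol, about the same; the endo substituted carbon at carbon path, -34.4 kcal/mol, and the exo substituted carbon at carbon path, -34.4 kcal/mol, about the same.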